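`Cc1nnc(SC[C:1](c2cccc3ccccc23)=[O:5])[nH]1.[IrH+:6]<-1<-2<-3<-4<-5([N:3](CC[NH2:7]1)S(C)(=O)=O)<-[c]1(C)[c]5([c]4(C)[c]2([c-]13C)C)C`

The organic partner is a naphthyl ketone, and it is bound to nothing on the metal: C1 holds O5, a naphthyl ring and a methylene, and that methylene runs through sulfur to a methyl triazole ring. You asked what it costs this ketone to take hydrogen from the iridium complex. Here is the step, the naphthyl ketone beside the iridium hydride complex: `Cc1nnc(SC[C:1](c2cccc3ccccc23)=[O:5])[nH]1.[IrH+:6]<-1<-2<-3<-4<-5([N:3](CC[NH2:7]1)S(C)(=O)=O)<-[c]1(C)[c]5([c]4(C)[c]2([c-]13C)C)C>>Cc1nnc(SC[C@@H:1](c2cccc3ccccc23)[OH:5])[nH]1.[Ir+:6]<-1<-2<-3<-45([NH:7]CC[N:3]5S(C)(=O)=O)<-[c]5(C)[c]1([c-]2([c]3(C)[c]45C)C)C`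

The source of the energies and geometries is OrbMol v2, which is a neural network potential. Read the metal first. At the start Ir6 holds pentamethylcyclopentadienyl and a mesylated ethylenediamine. H6 sits on Ir6, H7 sits on N7, and the mesyl group sits on N3. The charges drawn on the metal and on its ring cancel, and the complex is neutral. At the start and at the end the two drawn molecules lie together as one complex. In kind, the step is a transfer of two hydrogens, one from iridium and one from nitrogen, to a carbonyl group. As drawn, C1-H6 and O5-H7 form, and Ir6-H6 and N7-H7 break.

The forecaster saw the drawing, the kind of step, the method and a note on the starting form, but no number. The forecaster reasoned that the hydride on Ir6 and the acidic proton on N7 would reach the carbonyl from outside the coordination sphere, with no prior bonding of the ketone to the metal. It judged that the electron-rich ring made the hydride a strong donor, and that N3 could donate into the metal once the hydride had left. It took the ketone for fairly electrophilic, and thought the triazole might hold the starting complex together and add slightly to the climb. It pictured one asynchronous saddle point, with hydride transfer leading and the proton staying mostly on N7 in a strong hydrogen bond to O5. It thought the well-organised path kept the barrier moderate. It set the new carbon-hydrogen and oxygen-hydrogen bonds against the lost hydride, the lost conjugation and the unsaturated metal, and settled on a slightly uphill end. It also pictured the forming bond between C1 and H6 as still long at the transition state, and Ir6-H6 as only moderately stretched.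

Here is what the calculation found. OrbMol v2 aims to copy ωB97M-V/def2-TZVPD; a small network taught at that level on similar steps corrected the electronic energies. The electronic energies include no zero-point energy, while a hydrogen moves in this step. Counting starts at the first minimum, in gas-phase electronic energy. The step needs a climb of 16.5 kcal/mol to the saddle point. The start is one located arrangement of the partners, in one conformer, which need not be the lowest. On the barrier the forecaster offered 10.0 kcal/mol, which is 6.5 kcal/mol too low. The end lies 3.1 kcal/mol above the start, which leaves 13.4 kcal/mol for the reverse step. The forecast of 2.0 kcal/mol for the end minus the start came out 1.1 kcal/mol too low.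

Now the geometry. At the transition state C1-H6 is 1.28 Å, after the step 1.09 Å. The guess for C1-H6 at the saddle, 1.50 Å, was 0.22 Å too long. Ir6-H6 runs from 1.60 Å before the step to 1.85 Å at the saddle point. On Ir6-H6 at the saddle the forecaster offered 1.74 Å, which is 0.11 Å too short. N7-H7 moves from 1.02 Å before the step to 1.06 Å at the saddle point. O5-H7 is 0.99 Å after the step. No length is given for O5-H7 at the transition state, where the method is less sure. Before the step O5-C1 is 1.22 Å, at the transition state 1.30 Å, after the step 1.41 Å. Ir6-N7 is 2.14 Å before the step, 2.10 Å at the saddle point and 1.99 Å after the step. At the transition state Ir6-N3 measures 2.09 Å; it is 2.12 Å before the step and 2.00 Å after the step. At the transition state the angle Ir6-H6-C1 comes to 154°. The angle N7-H7-O5 is 160° at the transition state. Only this one step of the cycle was computed.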